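In `COC[C:4]1=[CH:1][C:7](=O)[C@H:6]1OC>>COC/[C:4]([CH:1]=[C:7]=O)=[CH:6]/OC`, C7-C6 breaks, and that is the one bond lost. No bond has to be made between atoms that were apart in the reactant. The step drawn here, read from left to right, is an electrocyclic ring opening of a cyclobutenone to a vinylketene.

Start with the reactant. It is a four-membered carbocycle whose ring runs C4, C1, C7, C6 and back to C4. C4 and C1 share the ring double bond. C7 is the carbonyl carbon, with its oxygen outside the ring. C6 is the saturated ring atom, bonded to both C4 and C7, and it is a stereocentre as drawn. For substituents: C4 bears a methoxymethyl group, C1 bears one hydrogen, and C6 bears one hydrogen and a methoxy group. C7 carries nothing beyond its two ring bonds and the oxygen.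

Now the changes. C7-C6 breaks and the ring opens. C7-C1 rises to a double bond. C4-C6 rises to a double bond. C1-C4 drops to a single bond.

The product is an open chain. What is new in it is the ketene unit, with C7 double-bonded to both C1 and the oxygen, and the alkene C4-C6, where C6 bears its hydrogen and methoxy group and is a stereocentre no longer. As drawn, the methoxy group on C6 and the atom C1 on C4 stand on the same side of that alkene.

Barriers from the reactant at its lowest located minimum, in electronic energy, in the gas phase, on geometries optimised at B3LYP-D3(BJ)/def2-SVP. This step's barrier reads 34.9 kcal/mol at M06-2X/def2-TZVP and 35.7 kcal/mol at ωB97M-V/def2-TZVP, a move by +0.8 kcal/mol. Its class, 578 steps computed alike, has a median of +0.8 kcal/mol for that change, with eight of ten from +0.4 kcal/mol to +1.2 kcal/mol: this step lies inside that span. What to allow for on a next step of this class computed alike: 0.4 kcal/mol around the barrier at M06-2X/def2-TZVP with the class's median added, as in eight of ten or more of these steps. For this step the sum is 35.7 kcal/mol and the barrier at ωB97M-V/def2-TZVP 35.7 kcal/mol: 0.0 kcal/mol apart, within the allowance.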